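Given `C[C:2](=[CH2:1])[CH:5](N)[CH:3](C)[NH2:4]>>[H]/[N:4]=[CH:3]\C.C[C:2]([CH3:1])=[CH:5]N`, where C1-H4 has to be made and H4-N4 and C5-C3 have to be broken, what barrier does the step have, and what is to be allowed for on a next step of its class? The bonds that change in this step: a carbon-hydrogen bond forms, a carbon-carbon bond breaks, a hydrogen-nitrogen bond breaks, a carbon-carbon single bond becomes a double bond, a carbon-nitrogen single bond becomes a double bond and a carbon-carbon double bond becomes a single bond; the members of its class, steps that start from one molecule, drawn from two public data sets and recomputed here, share this pattern. Of a structure only the changing bonds, and which of them have an atom in common, decide on membership; 10 non-hydrogen atoms is the largest member's size. The reactant is one open-chain molecule, an alkene with two primary amino groups. C2 carries a methyl group, the methylene end C1 through a double bond, and C5. C5 carries one amino group and one hydrogen and is bonded to C3. C3 carries a methyl group, one hydrogen and the second amino group, whose nitrogen is N4; H4 is one of the two hydrogens on N4. In the step, H4-N4 breaks and C1-H4 forms. C5-C3 breaks, which splits the molecule in two. C3-N4 rises to a double bond, C2-C5 rises to a double bond and C1-C2 drops to a single bond. At the saddle point C1, C2, C5, C3, N4 and H4 make up a ring of six reacting atoms. The new imine `[H]/[N:4]=[CH:3]\C` has one hydrogen left on N4; in the new enamine `C[C:2]([CH3:1])=[CH:5]N`, C1 has become a methyl group and C5 bears the amino group on the new double bond. On geometries from B3LYP-D3(BJ)/def2-SVP throughout: electronic energies in the gas phase, with barriers from the minimum at the reactant end of the path. This step's barrier is 46.5 kcal/mol at M06-2X/def2-TZVP and 48.5 kcal/mol at ωB97M-V/def2-TZVP: it moves by +2.0 kcal/mol. The 62 steps of its class computed alike show +1.4 kcal/mol in the median for that change, eight of ten between -0.2 kcal/mol and +2.1 kcal/mol: this step lies inside that span. The class's median move, +1.4 kcal/mol, is smaller than the allowance, so it is the allowance that counts; what carries over to a next step computed alike is the barrier at M06-2X/def2-TZVP plus the class's median, with an allowance of 1.6 kcal/mol, as an estimate of the barrier at ωB97M-V/def2-TZVP: eight of ten or more of the counted steps lay inside. This step's own two misses: 2.0 kcal/mol with nothing added, 0.6 kcal/mol with the median added (47.9 kcal/mol against 48.5 kcal/mol); the second is within the allowance. This step is itself among the 62 steps counted.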